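`C1CCC([C@@H:6]([CH:3]=[CH2:8])[S:7][C:2]#[N:1])C1>>C1CCC(/[CH:6]=[CH:3]/[CH2:8][N:1]=[C:2]=[S:7])C1`

`N#CC[C@H:6]([CH:3]=[CH2:8])[S:7][C:2]#[N:1]>>N#CC/[CH:6]=[CH:3]/[CH2:8][N:1]=[C:2]=[S:7]`

Taken from left to right as drawn, the one reaction is a [3,3]-sigmatropic rearrangement of an allylic cyanate or thiocyanate to an isocyanate or isothiocyanate and so is the other.

The two reactions share one reacting skeleton and one set of bond changes. On the left-hand side of each stands a thiocyanate: C6 carries the sulfur S7, S7 is joined to C2, and C2 is triply bonded to N1; C6 is also joined to C3, which is doubly bonded to the terminal methylene carbon C8. On the right-hand side of each stands an isothiocyanate. The new bond there is N1-C8, and S7-C6 is gone. C6-C3 rises to a double bond, drawn trans, and C3-C8 drops to a single bond. C2-S7 rises to a double bond, and N1-C2, triple on the left-hand side, is double on the right-hand side. The stereocentre at C6 is gone as well. One group is changed, and it sits on C6, an atom whose bonds change, on both sides of each reaction. In the cyclopentyl member that group is a cyclopentyl ring, joined to C6 through one ring carbon. In the cyanomethyl member it is a methylene carbon joined to C6, and this methylene carries a cyano group.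

Either member's reaction energy is a difference between the reactant and the product, each at its lowest located minimum: right-hand side less left-hand side; the four reaction energies are computed at B3LYP-D3(BJ)/def2-SVP for the gas phase; lower means further towards the negative; at 1.0 kcal/mol or less apart, two reaction energies are too close to call; the four numbers rest on the structures optimised at B3LYP-D3(BJ)/def2-SVP, on which the harmonic frequencies are computed at the same level; each free energy is that of ideal gases at 1 atm and 298.15 K.

In electronic energy the reaction energy of the cyclopentyl member is -12.3 kcal/mol and that of the cyanomethyl member -13.4 kcal/mol: the cyanomethyl member is lower in reaction energy by 1.1 kcal/mol.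

Taken in free energy, the reaction energy is -12.8 kcal/mol in the cyclopentyl member's case and -13.6 kcal/mol in the cyanomethyl member's, 0.8 kcal/mol from each other: no lower member is named.

Subtracting the cyclopentyl member's reaction energy from the cyanomethyl member's gives the energy of a formal exchange: the cyanomethyl member's reaction forwards, the cyclopentyl member's backwards.

The step from electronic energy to free energy changes the reaction energy of the cyclopentyl member by -0.5 kcal/mol and that of the cyanomethyl member by -0.2 kcal/mol; the difference between the two changes by 0.3 kcal/mol, from -1.1 kcal/mol to -0.8 kcal/mol.

For 205 pairs from 147 reactions of the class, this change of the kind of energy shifts a reaction energy by 0.6 kcal/mol and the difference within a pair by 0.7 kcal/mol, median sizes; in eight pairs out of ten the difference changes by at most 1.3 kcal/mol; of 151 pairs with a lower member in electronic energy, that member is still the lower in free energy in 121, the other one in none, and the call is too close in 30; that count includes this pair.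

For a pair of the class that was not counted, the difference in electronic energy serves as the estimate in free energy, to within 1.3 kcal/mol eight times out of ten; the ranking is kept in 121 of 151 ranked pairs; single reaction energies are shifted no more than differences in this class: 0.6 kcal/mol against 0.7 kcal/mol in the median; what is measured is the change of the kind of energy, not the error of the harmonic treatment.

For this pair the rule is off by 0.3 kcal/mol, a miss within the 1.3 kcal/mol that covers eight pairs in ten; the cyanomethyl member lies lower in electronic energy, while in free energy no lower member can be named.

How often such an estimate holds was counted on some computed cases of the class; for further cases it may hold less often.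

On the same geometries the more reliable ωB97M-V/def2-TZVP gives electronic reaction energies of -4.4 kcal/mol for the cyclopentyl member and -5.6 kcal/mol for the cyanomethyl member.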